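`CO[C:7]1=[CH:1][C@H:11]2[O:5][C:10](=O)[C@@H:9]1[C:8](Br)=[C:2]2C`

The bonds that have to break are C9-C10 and C11-O5, in the reaction `CO[C:7]1=[CH:1][C@H:11]2[O:5][C:10](=O)[C@@H:9]1[C:8](Br)=[C:2]2C>>CO[c:7]1[cH:1][cH:11][c:2](C)[c:8](Br)[cH:9]1.O=[C:10]=[O:5]`. As drawn, from left to right, this step is a retro-Diels-Alder loss of carbon dioxide from the bicyclic adduct of a 2-pyrone and an alkyne. The reactant has three two-atom bridges between the bridgehead carbons C9 and C11, each of which carries one hydrogen. The first bridge is C7-C1, drawn double, with the methoxy group on C7 and a hydrogen on C1. The second is C8-C2, also drawn double, with the bromine on C8 and the methyl group on C2. The third is the ester link C10-O5, in which C10 bears a carbonyl oxygen and O5 is the ring oxygen. No new bond joins two atoms that are apart in the reactant. Two molecules stand on the product side. One is carbon dioxide, built from C10, O5 and the carbonyl oxygen, and O5-C10 rises to a double bond in it. The other is a substituted benzene whose ring runs C7, C1, C11, C2, C8, C9. In this ring, C9-C7, C9-C8, C1-C11 and C11-C2, drawn single in the reactant, gain double-bond character, and C7-C1 and C8-C2 stand as ring bonds of the benzene.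
Reaction energies are differences between the separate, relaxed molecules of the two sides; only the level of the energy changes: the geometries are those of B3LYP-D3(BJ)/def2-SVP; electronic energies in the gas phase are used throughout. This step's reaction energy reads -43.7 kcal/mol at B3LYP-D3(BJ)/def2-SVP and -49.1 kcal/mol at B3LYP-D3(BJ)/def2-TZVP; the shift is -5.4 kcal/mol. Within the class, over 367 counted steps, the median shift is -5.2 kcal/mol, with eight of ten between -6.1 kcal/mol and -4.8 kcal/mol; this step is among those counted and lies inside that span. For a further step in this class, its reaction energy at B3LYP-D3(BJ)/def2-SVP less 5.2 kcal/mol stands for the one at B3LYP-D3(BJ)/def2-TZVP, usually to within 0.9 kcal/mol, as far as that span reaches from the median; that margin is on the change of level alone. On this step: -43.7 kcal/mol less 5.2 kcal/mol gives -48.9 kcal/mol; the value computed at B3LYP-D3(BJ)/def2-TZVP is -49.1 kcal/mol; the difference, 0.2 kcal/mol, is inside the margin.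

How often such an estimate holds was counted on some computed cases of the class; for further cases it may hold less often.

B3LYP-D3(BJ)/def2-TZVP puts this step's reaction energy too low: on the same geometries ωB97M-V/def2-TZVP gives -40.4 kcal/mol.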